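`C[C:8](C)=[N+:4]=[N-:9].CC1(C)CC(C)(C)[C:2]1=[S:7]`

Which atoms close the ring in this step, and what separates its two sides?

Start with the ring of five atoms in which the bonds change, C8, N4, N9, C2 and S7, and read them from the reaction as drawn: `C[C:8](C)=[N+:4]=[N-:9].CC1(C)CC(C)(C)[C:2]1=[S:7]>>CC1(C)CC(C)(C)[C:2]12[N:9]=[N:4][C:8](C)(C)[S:7]2`. As drawn, from left to right, this step is a 1,3-dipolar cycloaddition of a diazo compound to a thiocarbonyl group.

The molecule on the left, `C[C:8](C)=[N+:4]=[N-:9]`, holds three of these atoms in a chain: C8 is joined by a double bond to N4, and N4 by a double bond to N9, with a formal positive charge on N4 and a formal negative charge on N9. C8 carries two methyl groups. Its partner, `CC1(C)CC(C)(C)[C:2]1=[S:7]`, is a four-membered carbon ring with C2 as one of its corners, and S7 is attached to C2 by a double bond outside that ring. The two ring carbons next to C2 carry two methyl groups each.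

On the right stands one molecule, `C[C:8]1(C)[N:4]=[N:9][C:2]2([S:7]1)C(C)(C)CC2(C)C`. Two bonds are new there: C8-S7 joins the carbon end of the diazo unit to sulfur, and N9-C2 joins its nitrogen end to the thiocarbonyl carbon. C8-N4 drops to a single bond, and S7-C2 drops to a single bond. The formal charges on N4 and N9 are gone. C2 is now a spiro centre, shared between the four-membered ring and the new ring.

Throughout this class two molecules become one; each reaction energy is the difference between the separate, relaxed molecules of the two sides: what the product side has, less what the reactant side has; a single level serves throughout, B3LYP-D3(BJ)/def2-SVP in the gas phase, for geometries and harmonic frequencies too. This step's reaction energy is -32.9 kcal/mol in electronic energy and -29.4 kcal/mol with zero-point energy: a correction of +3.5 kcal/mol. Every vibration keeps some energy even at absolute zero, its zero-point energy; two molecules end as one, so free motion has turned into further vibrations, and the product side holds more zero-point energy. Whatever the class, over 22,029 computed steps in which two molecules become one, the largest with 28 non-hydrogen atoms, the correction has a median of +4.5 kcal/mol, and four in five lie between +3.4 kcal/mol and +5.6 kcal/mol; so a step of no known class is estimated by its electronic reaction energy plus 4.5 kcal/mol, with 1.1 kcal/mol as the margin. That count is mostly of cycloadditions, though, and a whole class of any kind can lie outside its margin. The 71 steps counted for this class have their median correction at +4.0 kcal/mol, and four in five of the corrections lie between +3.4 kcal/mol and +4.7 kcal/mol; this step's own correction lies inside that range. The reaction energy with zero-point energy of a further step of this class is estimated by its electronic reaction energy plus 4.0 kcal/mol, the margin being 0.7 kcal/mol, that range's farthest reach from its median; the two margins come from how far the corrections scatter; the error of the level itself is in neither. Worked on this step, the rule by the count of molecules gives -28.4 kcal/mol; computed: -29.4 kcal/mol; 1.0 kcal/mol apart, inside the count's margin of 1.1 kcal/mol. With the class known, -32.9 kcal/mol plus 4.0 kcal/mol comes to -28.9 kcal/mol, which leaves 0.5 kcal/mol to the computed -29.4 kcal/mol, inside the class's margin of 0.7 kcal/mol; on this step the class's rule is the closer of the two.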